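`[CH:9]#[N+:3][NH-:2].CO[C@H](C)[CH:8]=[O:6]`

As drawn, C9 and N2 each carry one hydrogen and no other substituent, and C8, the aldehyde carbon, carries one hydrogen and stands next to a stereocentre with a methoxy and a methyl group: `[CH:9]#[N+:3][NH-:2].CO[C@H](C)[CH:8]=[O:6]>>CO[C@H](C)[C@@H:8]1[NH:2][N:3]=[CH:9][O:6]1`. As drawn, from left to right, this step is a 1,3-dipolar cycloaddition of a nitrile imine to a carbonyl group. In `[CH:9]#[N+:3][NH-:2]`, C9 is triple-bonded to N3, which bears the positive formal charge, and N2, bonded to N3, bears the negative one. In `CO[C@H](C)[CH:8]=[O:6]`, C8 is double-bonded to O6. C9-O6 forms at one end of the nitrile imine and N2-C8 at the other. O6-C8 drops to a single bond, and C9-N3, a triple bond in the reactant, is a double bond in the product. The product `CO[C@H](C)[C@@H:8]1[NH:2][N:3]=[CH:9][O:6]1` is a ring of five atoms, in which C8, as drawn, is a second stereocentre and bears the side chain with the methoxy group. Barriers are told in electronic energy, at B3LYP-D3(BJ)/def2-SVP; as its zero a barrier has the separated molecules; every structure stays as optimised in the gas phase; a solvent model changes the energy alone. The barrier of this step is 4.1 kcal/mol in the gas phase, 5.1 kcal/mol in a conductor-like polarizable continuum model of toluene: the change of medium shifts the barrier by +1.0 kcal/mol. With 54 steps of this class counted, the barrier shifts by a median of +1.6 kcal/mol, in eight of ten steps by +1.0 kcal/mol to +2.1 kcal/mol; this step belongs to those counted and lies at the lower edge of that span. Where a further step of this class comes in, the barrier in the gas phase plus 1.6 kcal/mol serves as the estimate of the one in the conductor-like model of toluene, plus or minus 0.6 kcal/mol, the farthest that the span runs from its median; no error of a continuum model is in that margin, only the spread of the shift. Carried out on this step, the rule gives 4.1 kcal/mol plus 1.6 kcal/mol, that is 5.7 kcal/mol, while the conductor-like model of toluene gives 5.1 kcal/mol, so that 0.6 kcal/mol lies between the two, inside the margin; without the 1.6 kcal/mol of the rule the gap is 1.0 kcal/mol.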